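The forecaster thought first of the three-atom chain and of the double bond it would meet. Let us draw what it saw: `[CH:1]#[N+:4][NH-:5].CCC[C:9]1=[CH:2]CCC1>>CCC[C@@:9]12CCC[C@@H:2]1[CH:1]=[N:4][NH:5]2`. As drawn, from left to right, this step is a 1,3-dipolar cycloaddition of a nitrile imine to an alkene. Partner A is `[CH:1]#[N+:4][NH-:5]`, which bears C1, N4 and N5, and partner B is `CCC[C:9]1=[CH:2]CCC1`, which bears C2 and C9.

Let us read the drawing slowly. In partner A, C1 carries one hydrogen and is triple-bonded to N4, which bears the formal positive charge, and N5 carries one hydrogen and the formal negative charge. In partner B, C9 bears the propyl chain, C2 bears one hydrogen, and the double bond C2-C9 belongs to a five-membered carbon ring. Two bonds form, C1-C2 and N5-C9. That closes a new five-membered ring of C1, N4, N5, C9 and C2, fused to the carbon ring along C2-C9. C2-C9 drops to a single bond, and C1-N4 is drawn double in the product.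

The forecaster reasoned that C1 should bond strongly as a small, linear end meeting an open carbon at C2. It expected C1-C2 to be well developed at the transition state. It expected N5-C9 to stay the longer contact there, with C9 on its way to becoming a quaternary carbon. The forecaster reasoned that a very reactive dipole and a strongly exergonic ring closure should give a transition state close to the separated partners. The forecaster concluded that this transition state should be early. The forecaster reasoned that bringing two molecules together should cost entropy, and that C9 should add a further cost. The forecaster judged that these costs should fix its figure for the free-energy barrier.

Now we turn to the calculation, and we take the saddle point first. It has a single imaginary frequency of 375i cm-1, and of the stretching of the two forming bonds in the imaginary mode, C1-C2 makes up 72%. The path has a single stage. The optimised structure has a C1-C2 distance of 2.28 Å at the transition state: the forecast of 2.20 Å for C1-C2 came out 0.08 Å too short, which counts as a hit. On the nitrogen side of the ring we find an N5-C9 distance of 2.50 Å. The forecast of 2.45 Å for N5-C9 came out 0.05 Å too short, which counts as a hit. For scale, the finished ring has a C1-C2 distance of 1.51 Å at the product end of the path and an N5-C9 distance of 1.49 Å.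

Lengths are one ruler, and we want a second one. By bond order is meant the Wiberg bond order in the IAO basis, by charge the IAO charge, at B3LYP-D3(BJ)/def2-SVP. On this ruler the saddle point has a bond order of 0.26 for C1-C2 at the transition state and a bond order of 0.18 for N5-C9. The bonds already present in the partners stand at a bond order of 2.10 for C1-N4, a bond order of 1.61 for C2-C9 and a bond order of 1.47 for N4-N5. C1-C2 stands at 26% of its change in bond order, and N5-C9 stands at 19% of its change in bond order. On average the two forming bonds stand at 23% of their change in bond order, with a synchronicity of 0.84 at the transition state. As for where on the path this saddle point lies, the blind forecast that the transition state would be early holds: this is an early transition state.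

Let us look at the electrons now. Among the frontier orbitals, the calculation places the HOMO of partner B at -6.3 eV at B3LYP-D3(BJ)/def2-SVP and the LUMO of partner A at -0.7 eV at B3LYP-D3(BJ)/def2-SVP. The gap from the HOMO of partner A to the LUMO of partner B at B3LYP-D3(BJ)/def2-SVP, 7.2 eV, is larger than the gap from the HOMO of partner B to the LUMO of partner A at B3LYP-D3(BJ)/def2-SVP, 5.6 eV. Between the partners, partner B has given up 0.04 e of charge at the transition state, and partner A has taken up 0.04 e of charge at the transition state.

That leaves the energies on our board. Here the level is ωB97X-D/def2-TZVP//B3LYP-D3(BJ)/def2-SVP in the gas phase, energies are told in free energy (harmonic, 1 atm) and a barrier is measured from the separated molecules, save where something else is named. The price of deforming each partner comes up here: the electronic distortion energy of partner A at B3LYP-D3(BJ)/def2-SVP in the gas phase, 11.8 kcal/mol, is larger than that of partner B, 5.1 kcal/mol. The 11.8 kcal/mol of electronic energy to distort partner A, the 5.1 kcal/mol of electronic energy to distort partner B and the electronic interaction energy of -11.9 kcal/mol between them add up to the barrier of 5.0 kcal/mol in electronic energy above the separated molecules at B3LYP-D3(BJ)/def2-SVP in the gas phase. Across the whole step, the calculation has a reaction energy that comes to -47.3 kcal/mol between the separate, relaxed molecules of the two sides, in free energy (harmonic, 1 atm) at ωB97X-D/def2-TZVP//B3LYP-D3(BJ)/def2-SVP in the gas phase. For the saddle point itself, we arrive at a barrier of 23.4 kcal/mol above the separated molecules, in free energy (harmonic, 1 atm) at ωB97X-D/def2-TZVP//B3LYP-D3(BJ)/def2-SVP in the gas phase. The blind forecast of 22.0 kcal/mol for the barrier in free energy (harmonic, 1 atm) above the separated molecules at ωB97X-D/def2-TZVP//B3LYP-D3(BJ)/def2-SVP in the gas phase came out 1.4 kcal/mol too low, which counts as a hit.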